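We begin with the ring of atoms in which the bonds change, and for that we put the whole step on the board: `COc1ccc([C:3]([CH2:6][CH2:9][CH:2]=[CH2:7])=[CH2:4])cc1>>COc1ccc([C:3](=[CH2:6])[CH2:4][CH2:7][CH:2]=[CH2:9])cc1`. Reading along the labels on the left, we find a chain of six carbons: C4, C3, C6, C9, C2, C7. C3-C4 and C7-C2 are the double bonds at its two ends, and C6-C9 is the single bond in its middle. The benzene ring with the methoxy group hangs on C3 on both sides of the arrow. Now the right side: C7-C4 forms and C9-C6 breaks. C2-C9 rises to a double bond, and C6-C3 rises to a double bond. C7-C2 drops to a single bond, and C3-C4 drops to a single bond. At the saddle point these reacting atoms form a ring of six atoms, in a boat. The step drawn here, read from left to right, is a Cope rearrangement. The molecules on the two sides of this step are the same, though atoms have changed places: the step is degenerate.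

One set of structures serves us for everything that comes. The saddle point and the minima on both sides are optimised at B3LYP-D3(BJ)/def2-SVP, and every other level we name is a single point on those geometries. How high is the barrier at each level? What does each change of level do to it? Here the level is B3LYP-D3(BJ)/def2-SVP in the gas phase, energies are told in electronic energy and a barrier is measured from the reactant at its lowest located minimum, save where something else is named.

We take the shifts ahead of the barriers, and we begin with the level that differs from the geometry's own in its basis set alone. From B3LYP-D3(BJ)/def2-SVP to B3LYP-D3(BJ)/6-31G(d)//B3LYP-D3(BJ)/def2-SVP the barrier, counted from the reactant at its lowest located minimum, moves by 0.3 kcal/mol: the two values count as about the same; both barriers are in electronic energy in the gas phase. Now we change both parts of the name, functional and basis set. From B3LYP-D3(BJ)/def2-SVP to M06-2X/def2-TZVP//B3LYP-D3(BJ)/def2-SVP the barrier, counted from the reactant at its lowest located minimum, rises by 4.1 kcal/mol; both barriers are in electronic energy in the gas phase. A further level of that kind stands on the board. From B3LYP-D3(BJ)/def2-SVP to ωB97X-D/def2-TZVP//B3LYP-D3(BJ)/def2-SVP the barrier, counted from the reactant at its lowest located minimum, rises by 6.8 kcal/mol; both barriers are in electronic energy in the gas phase.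

Now the barriers themselves, in the same order, starting from the geometry's own level. At the top of the column we write a barrier of 38.0 kcal/mol at B3LYP-D3(BJ)/def2-SVP in the gas phase, in electronic energy, above the reactant at its lowest located minimum. Under it goes a barrier of 37.7 kcal/mol at B3LYP-D3(BJ)/6-31G(d)//B3LYP-D3(BJ)/def2-SVP in the gas phase, in electronic energy, above the reactant at its lowest located minimum. The next line carries a barrier of 42.1 kcal/mol at M06-2X/def2-TZVP//B3LYP-D3(BJ)/def2-SVP in the gas phase, in electronic energy, above the reactant at its lowest located minimum. The column ends with a barrier of 44.8 kcal/mol at ωB97X-D/def2-TZVP//B3LYP-D3(BJ)/def2-SVP in the gas phase, in electronic energy, above the reactant at its lowest located minimum.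

What stands between the two ends of the path? We start a second column, with the levels in the same order, and open it with a reaction energy of 0.0 kcal/mol at B3LYP-D3(BJ)/def2-SVP in the gas phase, in electronic energy, between the reactant and the product, each at its lowest located minimum. Under it goes a reaction energy of 0.0 kcal/mol at B3LYP-D3(BJ)/6-31G(d)//B3LYP-D3(BJ)/def2-SVP in the gas phase, in electronic energy, between the reactant and the product, each at its lowest located minimum. The next line carries a reaction energy of 0.0 kcal/mol at M06-2X/def2-TZVP//B3LYP-D3(BJ)/def2-SVP in the gas phase, in electronic energy, between the reactant and the product, each at its lowest located minimum. This column ends with a reaction energy of 0.0 kcal/mol at ωB97X-D/def2-TZVP//B3LYP-D3(BJ)/def2-SVP in the gas phase, in electronic energy, between the reactant and the product, each at its lowest located minimum.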